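What happens to the bonds in `F[C@@H:4]1[CH:8]=[CH:1][S:6]1>>F/[CH:4]=[CH:8]/[CH:1]=[S:6]`, and what sits at its reacting atoms? C4 carries a fluorine and a hydrogen beside its bonds to S6 and C8, C1 and C8 each carry one hydrogen, and S6 is bonded to C4 and C1. The step drawn here, read from left to right, is a four-electron ring opening of a 2H-thiete. The reactant is a four-membered ring of one sulfur and three carbons, with one carbon-carbon double bond inside the ring. The product is an open chain running C4, C8, C1, S6. The ring bond S6-C4 breaks. C8-C4 rises to a double bond, and S6-C1 rises to a double bond. C1-C8 drops to a single bond. Every pair of atoms bonded in the product is already bonded in the reactant. C4 is a stereocentre in the reactant as drawn; in the product, fluorine and C1 are drawn trans across C8-C4. The two levels differ in how the energy is computed, not in the structures: the geometries are those of B3LYP-D3(BJ)/def2-SVP; a reaction energy is the difference between the reactant and the product, each at its lowest located minimum; electronic energies in the gas phase are used throughout. From M06-2X/def2-TZVP to ωB97M-V/def2-TZVP this step's reaction energy goes from -7.5 kcal/mol to -6.1 kcal/mol: a shift of +1.4 kcal/mol. In this class, with 106 steps counted, the shift has its median at +1.4 kcal/mol; +0.6 kcal/mol to +2.1 kcal/mol holds eight of ten; this step, one of those counted, lies inside that span. For a further step in this class, the reaction energy at ωB97M-V/def2-TZVP is estimated as the one at M06-2X/def2-TZVP plus 1.4 kcal/mol, usually to within 0.8 kcal/mol, that span's farthest reach from its median; what the margin covers is the shift's spread among the counted steps, not the error of either level; in this class the margin exceeds half of the median shift (0.8 kcal/mol against 1.4 kcal/mol): eight of ten counted steps shift the same way, by anything from +0.6 kcal/mol to +2.1 kcal/mol, so the rule gives the direction rather than the size. On this step -7.5 kcal/mol plus 1.4 kcal/mol gives -6.1 kcal/mol, which is the value computed at ωB97M-V/def2-TZVP to the tenth; if the 1.4 kcal/mol is left out, the gap comes to 1.4 kcal/mol.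

How often such an estimate holds was counted on some computed cases of the class; for further cases it may hold less often.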